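The two paths share everything a drawing can show: one starting molecule, one product and one set of bonds that change. The reaction as drawn is `COc1cccc(/[CH:2]=[CH:4]/[CH2:8][O:5][CH:3]=[CH2:6])c1>>COc1cccc([C@@H:2]([CH2:6][CH:3]=[O:5])[CH:4]=[CH2:8])c1`. Take the reactant atom by atom, `COc1cccc(/[CH:2]=[CH:4]/[CH2:8][O:5][CH:3]=[CH2:6])c1`. The aromatic ring with its methoxy group stands on C2, C2 is double-bonded to C4, and C4 carries the methylene carbon C8. C8 is joined to the oxygen O5, O5 is joined to C3, and C3 is double-bonded to the end carbon C6.

What has to happen to reach the product, `[CH2:8]=[CH:4][C@H:2]([CH2:6][CH:3]=[O:5])c1cccc(OC)c1`? Comparing the two drawings, one bond forms and one breaks. C6-C2 is the new bond, and O5-C8 breaks. Around them, C3-O5 rises to a double bond and C8-C4 rises to a double bond, while C6-C3 drops to a single bond and C4-C2 drops to a single bond.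

If the atoms and bonds are shared, what is left to tell the paths apart? A name. On both paths the reacting atoms form a ring of six atoms. At the saddle point of the chair path these six lie roughly as in the chair form of cyclohexane, and at that of the boat path roughly as in its boat form.

A sceptic needs three things here. How far apart are the reacting atoms at each saddle point? How far has each bond come? How high is each barrier?

Begin with the chair path, whose optimised structure has lengths of 2.39 Å for C6-C2 and 2.00 Å for O5-C8 at the chair transition state. Distances alone leave the second question open, and bond orders are needed to answer it: the bond orders are of Wiberg's kind, in the IAO basis, at B3LYP-D3(BJ)/def2-SVP. On this path, C6-C2 has made 30% of its change in bond order at the chair transition state, and O5-C8 has made 60% of its change in bond order. Put as a comparison within the path, at the chair transition state, O5-C8 is further along than C6-C2.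

The boat path faces the same questions, and its optimised structure has lengths of 2.47 Å for C6-C2 and 2.06 Å for O5-C8 at the boat transition state. In terms of bond order, C6-C2 has made 27% of its change in bond order, and O5-C8 has made 65% of its change in bond order. Within this path, at the boat transition state, C6-C2 is less advanced than O5-C8.

Where do these saddle points stand between the two ends? In the calculation, the transition state is central in both paths.

Heights come next. What follows is electronic energy at ωB97M-V/def2-TZVP on geometries from B3LYP-D3(BJ)/def2-SVP in the gas phase, with each barrier counted from the reactant at its lowest located minimum, wherever nothing else is named. What of the two ends of the paths? Here, the reaction energy in electronic energy between the reactant and the product, each at its lowest located minimum at ωB97M-V/def2-TZVP//B3LYP-D3(BJ)/def2-SVP in the gas phase on the boat path, -13.9 kcal/mol, and that on the chair path, -13.9 kcal/mol, are about the same.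

That leaves the third question, how high each barrier stands above the shared reactant. From the boat path to the chair path the barrier in electronic energy above the reactant at its lowest located minimum at ωB97M-V/def2-TZVP//B3LYP-D3(BJ)/def2-SVP in the gas phase goes down by 4.3 kcal/mol, from 37.5 kcal/mol to 33.2 kcal/mol. The verdict on these two reads: the chair path is favoured over the boat path, of the paths computed.

A careful reader will ask for a second set of energies, and the geometry calculations supply one: the barrier in electronic energy above the reactant at its lowest located minimum at B3LYP-D3(BJ)/def2-SVP in the gas phase on the boat path, 31.1 kcal/mol, is higher than that on the chair path, 28.0 kcal/mol.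

What differs between the two structures themselves? Looking at the bond that breaks, O5-C8 at the boat transition state, 2.06 Å, is longer than that bond at the chair transition state, 2.00 Å. As for the new bond, the share of its change in bond order that C6-C2 has made at the boat transition state, 27%, and that at the chair transition state, 30%, are about the same. Its distance remains to be compared, and C6-C2 at the boat transition state, 2.47 Å, is longer than that bond at the chair transition state, 2.39 Å.

Does the C6-C2 distance at the transition state go along with the barrier in this pair?

In this pair the lower barrier in electronic energy above the reactant at its lowest located minimum at ωB97M-V/def2-TZVP//B3LYP-D3(BJ)/def2-SVP in the gas phase goes with the shorter C6-C2 distance at the transition state.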